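`C[Se@:5](=[O:3])[CH2:1][CH2:6]C1CC1`

Se5 carries a methyl group, the doubly bonded O3 and the methylene carbon C1; C6, next to C1, carries a cyclopropyl group and the hydrogen H6. The step as drawn is `C[Se@:5](=[O:3])[CH2:1][CH2:6]C1CC1>>C[Se:5][OH:3].C1CC1[CH:6]=[CH2:1]`. As drawn, from left to right, this step is a selenoxide syn elimination. H6-O3 forms, H6-C6 and C1-Se5 break, Se5-O3 drops to a single bond, and C6-C1 rises to a double bond.

What could be said of the barrier from these structures alone? The forecaster pictured O3 as an internal base pulling H6 from C6. The forecaster reasoned that the selenium-oxygen bond was polar and that O3 would be strongly basic. The carbon-selenium bond was expected to be long and weak. It reasoned that C1 would detach at low cost. The cyclopropyl group on C6 should help by conjugating with the developing double bond. The forecaster thought that all this would make the step easy. The forecaster argued that the products would trade a weak carbon-selenium bond and a weak selenium-oxygen bond for a strong H6-O3 bond and a pi bond at C6-C1. The step was expected to run downhill with help from the cyclopropyl conjugation in the alkene.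

A sceptic first asks how any number is counted: the level is ωB97M-V/def2-TZVP//B3LYP-D3(BJ)/def2-SVP in the gas phase and the energies are given in electronic energy, unless something else is named; a barrier is counted from the reactant at its lowest located minimum. How high, then, is the saddle point? The calculation gives a 27.3 kcal/mol barrier in electronic energy above the reactant at its lowest located minimum at ωB97M-V/def2-TZVP//B3LYP-D3(BJ)/def2-SVP in the gas phase. On the height of this climb: the blind forecast of 20.0 kcal/mol for the barrier in electronic energy above the reactant at its lowest located minimum at ωB97M-V/def2-TZVP//B3LYP-D3(BJ)/def2-SVP in the gas phase was 7.3 kcal/mol too low.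

Is that bare figure the whole answer? Zero-point energy is the vibrational energy that a molecule keeps even in its lowest vibrational state. With that term included, the calculation has a 23.6 kcal/mol barrier in electronic energy with zero-point energy above the reactant at its lowest located minimum at ωB97M-V/def2-TZVP//B3LYP-D3(BJ)/def2-SVP in the gas phase. What does enthalpy say? The same saddle point carries a 23.6 kcal/mol barrier in enthalpy above the reactant at its lowest located minimum at ωB97M-V/def2-TZVP//B3LYP-D3(BJ)/def2-SVP in the gas phase. Free energy comes next, and the harmonic treatment gives a 23.4 kcal/mol barrier in free energy (harmonic, 1 atm) above the reactant at its lowest located minimum at ωB97M-V/def2-TZVP//B3LYP-D3(BJ)/def2-SVP in the gas phase. Does the handling of the low modes matter? Treating them after Grimme gives a 23.6 kcal/mol barrier in free energy (low modes after Grimme, 1 atm) above the reactant at its lowest located minimum at ωB97M-V/def2-TZVP//B3LYP-D3(BJ)/def2-SVP in the gas phase. The standard state still has to be checked. The harmonic treatment then yields a 23.4 kcal/mol barrier in free energy (harmonic, 1 M) above the reactant at its lowest located minimum at ωB97M-V/def2-TZVP//B3LYP-D3(BJ)/def2-SVP in the gas phase. With the low modes after Grimme, the calculation has a 23.6 kcal/mol barrier in free energy (low modes after Grimme, 1 M) above the reactant at its lowest located minimum at ωB97M-V/def2-TZVP//B3LYP-D3(BJ)/def2-SVP in the gas phase.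

From where else could the count start? The minimum at the reactant end of the path is a starting point of its own, and from there the climb comes out as a 27.3 kcal/mol barrier in electronic energy above the minimum at the reactant end of the path at ωB97M-V/def2-TZVP//B3LYP-D3(BJ)/def2-SVP in the gas phase.

Where does the step lead? The path has a reaction energy of -2.4 kcal/mol in electronic energy between the minima at the two ends of the path at ωB97M-V/def2-TZVP//B3LYP-D3(BJ)/def2-SVP in the gas phase. The path also shows a reaction energy of -5.5 kcal/mol in electronic energy between the minima at the two ends of the path at B3LYP-D3(BJ)/def2-SVP in the gas phase. The products give a reaction energy of 3.7 kcal/mol in electronic energy between the separate, relaxed molecules of the two sides at ωB97M-V/def2-TZVP//B3LYP-D3(BJ)/def2-SVP in the gas phase. The blind forecast of -6.0 kcal/mol for the reaction energy in electronic energy between the separate, relaxed molecules of the two sides at ωB97M-V/def2-TZVP//B3LYP-D3(BJ)/def2-SVP in the gas phase was 9.7 kcal/mol too low.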